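Here is the step I am stuck on, `CC(=O)c1cc[n:6]cc1.C[C:9](=[O:8])[O:5][OH:1]>>CC(=O)c1cc[n+:6]([O-:1])cc1.C[C:9]([OH:8])=[O:5]`: what actually changes in it, and how should I read its barrier?

As drawn, from left to right, this step is an oxidation of a pyridine at nitrogen to its N-oxide by a peracid.

Start with the bonds and read them off the labels: N6-O1 and H1-O8 form, while O1-H1 and O1-O5 break. Now take the two molecules in turn. The pyridine here is acetylpyridine, a six-membered ring of five carbons and the nitrogen N6. N6 is bonded to two ring carbons, each carrying a hydrogen, and it bears neither a charge nor a hydrogen of its own. The acetyl group stands on the ring carbon opposite N6. The peracid is peracetic acid. Its C9 carries a methyl group, a double bond to O8 and a single bond to O5, and from O5 the chain runs on to O1, which ends in H1. At C9, O5-C9 rises to a double bond and C9-O8 drops to a single bond. New on the right of the arrow are the N-oxide, in which N6 bears O1 and a formal positive charge and O1 bears a formal negative charge, and acetic acid, whose O8 carries the former H1.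

In the steps of this class two molecules meet at the saddle point; either barrier is a height above the separated molecules; energies, harmonic frequencies and geometries are from B3LYP-D3(BJ)/def2-SVP, each gas ideal, 1 atm, 298.15 K. From electronic to Gibbs free energy a barrier adds three changes: zero-point energy, thermal enthalpy, and entropy times minus the temperature. On this step a correction of +10.2 kcal/mol links the electronic barrier, 13.6 kcal/mol, to the barrier in free energy, 23.8 kcal/mol. The entropy term alone comes to +10.4 kcal/mol: at the saddle point two molecules move as one unit, and free motion has turned into vibration. A median correction of +10.2 kcal/mol comes from 58 counted steps of the class; the range +9.7 kcal/mol to +12.4 kcal/mol covers four of five; the step told here lies inside that range. Adding 10.2 kcal/mol to the electronic barrier of each of these steps gave the one in free energy to within 2.2 kcal/mol in at least four cases in five: the margin to keep. Applied here the rule yields 23.8 kcal/mol, the calculation 23.8 kcal/mol; that leaves 0.0 kcal/mol, which is inside the margin.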